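`COc1ccccc1[C:5]1=[C:9](C)[CH2:4][S@@:1](=O)[O:6][CH2:8]1>>COc1ccccc1[C:5]([C:9](C)=[CH2:4])=[CH2:8].O=[S:1]=[O:6]`

`COC(=O)[C:5]1=[C:9](C)[CH2:4][S@:1](=O)[O:6][CH2:8]1>>COC(=O)[C:5]([C:9](C)=[CH2:4])=[CH2:8].O=[S:1]=[O:6]`

Taken from left to right as drawn, each of the two reactions is a retro-hetero-Diels-Alder loss of sulfur dioxide from a sultine to a diene.

One group separates the two structures: C5 carries a 2-methoxyphenyl ring in the 2-methoxyphenyl member and a methoxycarbonyl group in the methoxycarbonyl member. On the left-hand side of each reaction stands one molecule, a six-membered ring running S1, O6, C8, C5, C9, C4 and back to S1. S1 also carries an oxygen outside the ring, and the ring's one carbon-carbon double bond lies between C5 and C9. On the right-hand side stand two molecules: an open-chain diene built on the chain C8, C5, C9, C4, and sulfur dioxide, which holds S1, O6 and the oxygen from outside the ring.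

In both members, C4-S1 breaks and C8-O6 breaks. C5-C8 rises to a double bond. C4-C9 rises to a double bond. C9-C5 drops to a single bond. O6-S1 rises to a double bond.

The changed group sits directly on C5, an atom whose bonds change, on both sides of each reaction. The atom bound to C5 is a benzene ring carbon in the 2-methoxyphenyl member, with the methoxy group on the ring carbon next to it, and the carbonyl carbon in the methoxycarbonyl member. In the sultine, C8, the carbon bound to O6, is a direct neighbour of C5, while C4, the carbon bound to S1, is joined to C5 through C9. In the diene, the group stands on the inner carbon C5, beside the methylene end C8.

The four reaction energies are electronic energies, computed at B3LYP-D3(BJ)/def2-SVP; reaction energies are ranked with their signs, the more negative being the lower, and not ranked at 1.0 kcal/mol or less apart; the four numbers rest on the structures optimised in the gas phase; either member's reaction energy is a difference between the separate, relaxed molecules of the two sides: right-hand side less left-hand side.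

The reaction energies in the gas phase are 18.4 kcal/mol (the 2-methoxyphenyl member) and 16.9 kcal/mol (the methoxycarbonyl member): the methoxycarbonyl member is lower in reaction energy by 1.5 kcal/mol.

The 2-methoxyphenyl member's reaction energy in a conductor-like polarizable continuum model of acetonitrile amounts to 18.7 kcal/mol, the methoxycarbonyl member's to 17.7 kcal/mol; neither is named as the lower, since 1.0 kcal/mol is too close to call.

The difference, the methoxycarbonyl member's reaction energy less the 2-methoxyphenyl member's, is what a formal exchange would cost or give: the methoxycarbonyl member's reaction forwards together with the 2-methoxyphenyl member's backwards.

Between the gas phase and the conductor-like model of acetonitrile the shifts in reaction energy are +0.3 kcal/mol for the 2-methoxyphenyl member, +0.8 kcal/mol for the methoxycarbonyl member: the difference goes from -1.5 kcal/mol to -1.0 kcal/mol, a change of 0.5 kcal/mol.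

Within the class (306 counted pairs from 266 reactions), a pair's difference changes by a median of 0.3 kcal/mol, against 0.6 kcal/mol for a reaction energy alone, both as sizes; in eight pairs out of ten the change is 0.7 kcal/mol or less; a lower member can be named in the gas phase in 159 pairs: in the conductor-like model of acetonitrile the same member is lower in 140, the other in none, and the call is too close in 19; the pairs counted for the class include this pair.

For a pair of the class that was not counted, the difference in the conductor-like model of acetonitrile can be put equal to the one in the gas phase, a rule that is off by 0.7 kcal/mol or less eight times out of ten; in 140 of the 159 ranked pairs the lower member stays the same; single reaction energies are shifted at least twice as much, 0.6 kcal/mol against 0.3 kcal/mol in the median; what is measured is the change of medium, not the error of the continuum model.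

Held against that rule, this pair's difference changes by 0.5 kcal/mol, within the rule's 0.7 kcal/mol; in the gas phase the lower reaction energy belongs to the methoxycarbonyl member; in the conductor-like model of acetonitrile the call is too close.

How often such an estimate holds was counted on some computed cases of the class; for further cases it may hold less often.

Oxidised sulfur needs a larger basis than def2-SVP. On the same geometries the more reliable ωB97M-V/def2-TZVP gives gas-phase reaction energies of +11.7 kcal/mol for the 2-methoxyphenyl member and +10.6 kcal/mol for the methoxycarbonyl member.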